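In `C[SiH2:7][CH2:2]/[CH:6]=[CH:3]/C(F)F>>C[SiH2:7][C@@H:3](C(F)F)[CH:6]=[CH2:2]`, the bond Si7-C3 has to form and the bond Si7-C2 has to break. The step drawn here, read from left to right, is a 1,3-silyl shift of an allylsilane.

Look at what the drawing asks for. In the reactant, silicon carries a methyl group and two hydrogens and is bonded to C2. C2 is bonded to C6, and C6 is double-bonded to C3, which carries the difluoromethyl group. In the product, silicon is bonded to C3, and that carbon keeps its difluoromethyl group. C6-C3 drops to a single bond and C2-C6 rises to a double bond, leaving C2 as a methylene end.

The saddle point and the minima on both sides were optimised at B3LYP-D3(BJ)/def2-SVP in gas phase, and every other level named below is a single point on those structures. How high is the barrier for this step? How much does that number change from one level to another? And what separates the two ends? Unless something else is named, an energy here is an electronic energy at B3LYP-D3(BJ)/def2-SVP in the gas phase and a barrier is counted from the reactant at its lowest located minimum.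

Anyone reading a paper sees a barrier quoted with a level beside it, and wants to know what that label is worth here. The levels come by name, one functional after another and, within one functional, one basis set after another. Begin with the entry that keeps the functional name of the geometry's own level: in electronic energy in the gas phase, the change from B3LYP-D3(BJ)/def2-SVP to B3LYP/6-31G(d)//B3LYP-D3(BJ)/def2-SVP moves the barrier, counted from the reactant at its lowest located minimum, by 0.9 kcal/mol: the two values count as about the same (this shift includes the effect of dropping the dispersion correction). For the second functional name, in electronic energy in the gas phase, the change from B3LYP-D3(BJ)/def2-SVP to PBE0-D3(BJ)/def2-SVP//B3LYP-D3(BJ)/def2-SVP lowers the barrier, counted from the reactant at its lowest located minimum, by 2.3 kcal/mol. For that name with its other basis set, in electronic energy in the gas phase, the change from B3LYP-D3(BJ)/def2-SVP to PBE0-D3(BJ)/def2-TZVP//B3LYP-D3(BJ)/def2-SVP lowers the barrier, counted from the reactant at its lowest located minimum, by 4.0 kcal/mol. And for the last name, in electronic energy in the gas phase, the change from B3LYP-D3(BJ)/def2-SVP to ωB97X-D/def2-SVP//B3LYP-D3(BJ)/def2-SVP raises the barrier, counted from the reactant at its lowest located minimum, by 1.2 kcal/mol.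

Now the barriers themselves, in that order. For silicon to pass from C2 to C3, the calculation finds a barrier of 50.8 kcal/mol at B3LYP-D3(BJ)/def2-SVP in the gas phase, in electronic energy, above the reactant at its lowest located minimum. Next in line stands a barrier of 51.7 kcal/mol at B3LYP/6-31G(d)//B3LYP-D3(BJ)/def2-SVP in the gas phase, in electronic energy, above the reactant at its lowest located minimum. The second functional name brings a barrier of 48.5 kcal/mol at PBE0-D3(BJ)/def2-SVP//B3LYP-D3(BJ)/def2-SVP in the gas phase, in electronic energy, above the reactant at its lowest located minimum. Its other basis set brings a barrier of 46.8 kcal/mol at PBE0-D3(BJ)/def2-TZVP//B3LYP-D3(BJ)/def2-SVP in the gas phase, in electronic energy, above the reactant at its lowest located minimum. The last name carries a barrier of 52.0 kcal/mol at ωB97X-D/def2-SVP//B3LYP-D3(BJ)/def2-SVP in the gas phase, in electronic energy, above the reactant at its lowest located minimum.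

The two ends of the step remain. Silicon has changed carbon and the double bond has changed place, so what lies between reactant and product? The geometry's own level returns a 0.6 kcal/mol reaction energy at B3LYP-D3(BJ)/def2-SVP in the gas phase, in electronic energy, between the reactant and the product, each at its lowest located minimum. Next in line stands a 1.2 kcal/mol reaction energy at B3LYP/6-31G(d)//B3LYP-D3(BJ)/def2-SVP in the gas phase, in electronic energy, between the reactant and the product, each at its lowest located minimum. The second functional name brings a 1.0 kcal/mol reaction energy at PBE0-D3(BJ)/def2-SVP//B3LYP-D3(BJ)/def2-SVP in the gas phase, in electronic energy, between the reactant and the product, each at its lowest located minimum. Its other basis set brings a 2.0 kcal/mol reaction energy at PBE0-D3(BJ)/def2-TZVP//B3LYP-D3(BJ)/def2-SVP in the gas phase, in electronic energy, between the reactant and the product, each at its lowest located minimum. The last name carries a 0.8 kcal/mol reaction energy at ωB97X-D/def2-SVP//B3LYP-D3(BJ)/def2-SVP in the gas phase, in electronic energy, between the reactant and the product, each at its lowest located minimum.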